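Student: Given `C[C@H:3]([NH2:1])[C@H:9](N)[C:8](=O)O>>C/[CH:3]=[CH:9]/N.O=[C:8](O)[NH2:1]`, which bonds have to be made and broken?

Tutor: What changes in this step is this: a carbon-nitrogen bond forms, a carbon-carbon bond breaks, a carbon-nitrogen bond breaks and a carbon-carbon single bond becomes a double bond; the class of this step holds steps that start from one molecule, taken from two public data sets and computed anew, that share one pattern of such changes with it. For the class it counts which bonds change and which of them share an atom, nothing else in the molecule; no member has more than 10 non-hydrogen atoms. The bond to make is C8-N1; the bonds to break are C9-C8 and C3-N1; and C9-C3 rises to a double bond. The reactant is a diaminobutanoic acid, a four-carbon chain with a stereocentre at C3 and another at C9. C3 bears a methyl group, the amino nitrogen N1 and one hydrogen. C9 bears the other amino group, one hydrogen and the carboxylic acid carbon C8, which carries a carbonyl oxygen and a hydroxyl group. N1 and C8 stand on the neighbouring carbons C3 and C9, and in the reactant they share no bond. At the saddle point the reacting atoms N1, C3, C9 and C8 form a ring of four atoms. One molecule gives two products. One is an enamine in which C3 bears the methyl group and one hydrogen, C9 bears the amino group and one hydrogen, and the new double bond joins the two carbons, drawn trans. The other is carbamic acid, in which C8 now bears N1 beside its carbonyl oxygen and hydroxyl group.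

In this class one molecule passes through the saddle point; level, geometries and harmonic frequencies: B3LYP-D3(BJ)/def2-SVP; an ideal gas, 298.15 K, 1 atm; barriers count from the minimum at the reactant end of the path. A free energy of activation holds more than the electronic barrier: the changes in zero-point energy and thermal enthalpy, and the entropy change times minus the temperature. This step's barrier goes from 62.6 kcal/mol in electronic energy to 61.1 kcal/mol in free energy: by -1.5 kcal/mol. Among 387 steps of this class the correction runs from -3.4 kcal/mol to -0.8 kcal/mol in four cases of five, with -1.9 kcal/mol as its median; the step told here lies inside that range. To estimate a further step of this class, take 1.9 kcal/mol off its electronic barrier and expect to be within 1.5 kcal/mol, as for at least four in five counted steps. Tried on this step: 62.6 kcal/mol with 1.9 kcal/mol taken off comes to 60.7 kcal/mol; the calculation gives 61.1 kcal/mol: 0.4 kcal/mol off, inside the margin.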